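What can be read off the drawing before any number is asked for? In `C[C@H:3](c1ccccc1)/[CH:5]=[CH:8]\[CH:7]=[CH2:6]`, C3 carries four things: a methyl group, a phenyl ring, the hydrogen H3 and the chain carbon C5. From C5 the chain runs on through C8 and C7 to the methylene end C6, drawn with two double bonds. The other starting structure, `C[C@@H:3](c1ccccc1)/[CH:5]=[CH:8]\[CH:7]=[CH2:6]`, has the same connections and the mirror-image arrangement at C3. Either enantiomer can take either of the two paths compared here.

Which bonds have to change? The list is the same for both paths. H3-C3 breaks and H3-C6 forms. C3-C5 rises to a double bond and C5-C8 drops to a single bond. C8-C7 rises to a double bond and C7-C6 drops to a single bond. The fork therefore lies in the double-bond geometry of the products alone. The ZZ-alkenes path ends at `[CH3:6]/[CH:7]=[CH:8]\[CH:5]=[C:3](\C)c1ccccc1`, the EZ-alkenes path at `[CH3:6]/[CH:7]=[CH:8]\[CH:5]=[C:3](/C)c1ccccc1`, and the two products differ in how methyl and phenyl are placed about the new double bond at C3.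

What would one say from the structures alone? The forecaster reasoned that the paths differ only in which group on C3 takes the inner place of the cyclic arrangement through which H3 travels. It pictured the methyl group inside on the EZ-alkenes path and the phenyl ring inside on the ZZ-alkenes path. To the forecaster the inner place was a tight one, where a broad ring should sit worse than a methyl group. It argued as well that a phenyl ring on the outside could stay flat against the developing double bond and support the transition state by conjugation, whereas a ring on the inside would have to twist away and give up part of that support. The forecaster expected that the EZ-alkenes path would have the lower barrier.

To test this, a convention has to be fixed: energies are given in electronic energy at ωB97M-V/def2-TZVP//B3LYP-D3(BJ)/def2-SVP in the gas phase, unless something else is named, and a barrier is counted from the reactant at its lowest located minimum. On the two barriers, the blind forecast that the EZ-alkenes path would have the lower barrier does not hold: the barrier in electronic energy above the reactant at its lowest located minimum at ωB97M-V/def2-TZVP//B3LYP-D3(BJ)/def2-SVP in the gas phase on the ZZ-alkenes path, 37.6 kcal/mol, and that on the EZ-alkenes path, 37.0 kcal/mol, are about the same.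

How wide is the gap, stated by itself? In the calculation, the barrier in electronic energy above the reactant at its lowest located minimum at ωB97M-V/def2-TZVP//B3LYP-D3(BJ)/def2-SVP in the gas phase of the EZ-alkenes path and that of the ZZ-alkenes path lie 0.6 kcal/mol apart, which counts as about the same. Is anything different at the level of the geometries? There, the barrier in electronic energy above the reactant at its lowest located minimum at B3LYP-D3(BJ)/def2-SVP in the gas phase on the ZZ-alkenes path, 33.3 kcal/mol, and that on the EZ-alkenes path, 32.6 kcal/mol, are about the same.

Does the energy of the products separate the paths? The computed answer is that the reaction energy in electronic energy between the separate, relaxed molecules of the two sides at ωB97M-V/def2-TZVP//B3LYP-D3(BJ)/def2-SVP in the gas phase on the ZZ-alkenes path, -5.0 kcal/mol, and that on the EZ-alkenes path, -4.9 kcal/mol, are about the same.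

What about the transition states themselves? For that one must know what is being counted: the bond orders are of Wiberg's kind, in the IAO basis and the charges are IAO charges, at B3LYP-D3(BJ)/def2-SVP. The question to put to each saddle point is how the departure of H3 compares with its arrival. The optimised structures show that at the ZZ-alkenes transition state, H3-C3 and H3-C6 are about equally far along, and at the EZ-alkenes transition state, H3-C3 and H3-C6 are about equally far along. As to where along the way the saddle points stand, the transition state is central in both paths. Going through the remaining descriptors one by one, the two paths are about the same in the mean share of their change in bond order that the two forming and breaking bonds have made, the charge on H3, the charge on C3, the charge on C6 and the synchronicity, all at the transition state.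

Which path, then, can be named? On the computed barriers, the EZ-alkenes path and the ZZ-alkenes path lie too close to name a winner.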